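Trust nothing but the drawing, and start at the reactant end of the path: `CC(C)c1cc[c:8](-[c:2]2[n:4][o:6][c:5](=O)[o:1]2)cn1>>CC(C)c1cc[c:8]([N:4]=[C:2]=[O:1])cn1.O=[C:5]=[O:6]`. As drawn, from left to right, this step is a loss of carbon dioxide from a dioxazolone to an isocyanate (the Lossen type).

Check the ring atom by atom. C2, N4, O6, C5 and O1 close a five-membered ring, and C5 also carries a carbonyl oxygen outside the ring. C2 is joined to C8, a carbon of the pyridine ring; an isopropyl group stands on another carbon of that ring. Now compare the two sides. On the right N4 is bonded to C8, so C8-N4 forms. C2 is no longer attached to C8, so C8-C2 breaks. N4 has parted from O6 and C5 from O1, so N4-O6 and C5-O1 break as well. That makes one bond formed and three broken. C2 keeps N4 and O1, and C2-O1 rises to a double bond. C5 keeps O6 and its carbonyl oxygen, and O6-C5 rises to a double bond. Read the labels with care: the carbon of the new isocyanate is C2, with N4 on one side and O1 on the other, and the carbon of carbon dioxide is C5.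

The drawing settles the bonds and stops there. Two conventions come in at this point. What follows is electronic energy at B3LYP-D3(BJ)/def2-SVP in the gas phase wherever nothing else is named, with each barrier counted from the minimum at the reactant end of the path. Bond orders are Wiberg bond orders in the IAO basis and charges are IAO charges.

How far does C8 stand from N4, and what do the three bonds due to break look like? 2% into the stretch of the path in which the bonds change, the electronic energy at B3LYP-D3(BJ)/def2-SVP in the gas phase stands at 10.8 kcal/mol above the minimum at the reactant end of the path; C8-N4 is 2.40 Å long (bond order 0.01), C8-C2 is 1.50 Å long (1.00), N4-O6 is 1.46 Å long (0.95), C5-O1 is 1.51 Å long (0.84).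

Where does the transition state lie on that stretch? The transition state comes at 36% of the stretch of the path in which the bonds change. What do C8-N4 and N4-O6 look like there? 36% into the stretch of the path in which the bonds change, the electronic energy at B3LYP-D3(BJ)/def2-SVP in the gas phase stands at 41.8 kcal/mol above the minimum at the reactant end of the path; C8-N4 is 2.14 Å long (bond order 0.17), C8-C2 is 1.52 Å long (0.85), N4-O6 is 1.93 Å long (0.35), C5-O1 is 2.13 Å long (0.20). How high is the barrier, then? The climb comes out as a 41.8 kcal/mol barrier in electronic energy above the minimum at the reactant end of the path at B3LYP-D3(BJ)/def2-SVP in the gas phase. Beside it stands a 44.5 kcal/mol barrier in electronic energy above the minimum at the reactant end of the path at ωB97M-V/def2-TZVP//B3LYP-D3(BJ)/def2-SVP in the gas phase.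

How much of the bond change is done at that saddle point? The four forming and breaking bonds have made 45% of their change in bond order at the transition state, on average: by that measure (under 40% early, over 60% late) it is central; where it lies on the way, in per cent of the stretch, is another measure.

Do the four bonds change together, or one after the other? Along the path C8-N4 lags behind C5-O1, and along the path N4-O6 changes before C8-C2. For the other two pairings, along the path C8-N4 lags behind N4-O6, and along the path C5-O1 changes before C8-C2. The path has a single stage.

What is left of C8-C2 on the far side, and what has become of C8-N4? 99% into the stretch of the path in which the bonds change, the electronic energy at B3LYP-D3(BJ)/def2-SVP in the gas phase stands at 16.0 kcal/mol below the minimum at the reactant end of the path; C8-N4 is 1.44 Å long (bond order 0.93), C8-C2 is 2.04 Å long (0.08), N4-O6 is 2.72 Å long (0.00), C5-O1 is 2.58 Å long (0.01).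

Careful: at 99% of that stretch the path is not yet at its end: the energy there lies 29.9 kcal/mol above the minimum at the product end of the path. The calculation gives a -45.9 kcal/mol reaction energy in electronic energy between the minima at the two ends of the path at B3LYP-D3(BJ)/def2-SVP in the gas phase.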